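The question: what barriers do the four paths of the rearrangement below have, and how do their transition states compare?

The answer starts from the reaction as drawn, `CO[C:1]([O:7][C@H:4](c1ccccc1Cl)[CH:6]=[CH2:9])=[CH2:3]>>CO[C:1](=[O:7])[CH2:3][CH2:9]/[CH:6]=[CH:4]/c1ccccc1Cl`. In the reactant, C1 carries a methoxy group and is double-bonded to the methylene end C3, and O7 links C1 to C4. C4 bears an ortho-chlorophenyl group and a hydrogen, and next to it stands the vinyl group of C6 and C9. C3-C9 forms and O7-C4 breaks. In the same step C1-O7 rises to a double bond, C4-C6 rises to a double bond, C3-C1 drops to a single bond and C6-C9 drops to a single bond. The product `CO[C:1](=[O:7])[CH2:3][CH2:9]/[CH:6]=[CH:4]/c1ccccc1Cl` is a methyl ester with its alkene between C4 and C6. The Z-alkene product `CO[C:1](=[O:7])[CH2:3][CH2:9]/[CH:6]=[CH:4]\c1ccccc1Cl` is drawn from `[CH2:9]=[CH:6][C@@H:4]([O:7][C:1](=[CH2:3])OC)c1ccccc1Cl`, which has the opposite configuration at C4. The reactant drawings are mirror images, and either enantiomer can take any of the paths and give either alkene.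

All four paths make and break these same bonds, and they differ by name: the boat E-alkene path, the boat Z-alkene path, the chair E-alkene path and the chair Z-alkene path. In each, the reacting atoms form a ring of six atoms at the transition state, a boat or a chair as the name says.

The forecaster reasoned that a chair should keep the forming and breaking bonds staggered and that a boat should impose eclipsing. It reasoned that the aryl group on C4 should sit pseudo-equatorial in the chair and so deliver the E-alkene. The forecaster argued that the aryl group of the chair Z-alkene path would sit pseudo-axial against C1 and its methoxy group and that this would be the most severe single interaction of the four. The same logic should place the boat E-alkene path below the boat Z-alkene path. The forecaster expected that the barriers would rise from the chair E-alkene path over the two boats to the chair Z-alkene path.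

Unless the sentence names something else, read every energy as electronic energy at ωB97M-V/def2-TZVP on geometries from B3LYP-D3(BJ)/def2-SVP in the gas phase and every barrier as measured from the reactant at its lowest located minimum. The blind forecast that the barriers would rise in the order the chair E-alkene path, the boat E-alkene path, the boat Z-alkene path and the chair Z-alkene path does not hold: in rising order of the barrier in electronic energy above the reactant at its lowest located minimum at ωB97M-V/def2-TZVP//B3LYP-D3(BJ)/def2-SVP in the gas phase: the chair E-alkene path, 22.8 kcal/mol; the boat E-alkene path, 25.9 kcal/mol; the chair Z-alkene path, 27.1 kcal/mol; the boat Z-alkene path, 29.4 kcal/mol.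

For the transition states, the bond orders are of Wiberg's kind, in the IAO basis, at B3LYP-D3(BJ)/def2-SVP. How far have C3-C9 and O7-C4 come at each saddle point?

Begin with the boat E-alkene path. C3-C9 stands at 15% of its change in bond order at the transition state of the boat E-alkene path, and O7-C4 stands at 48% of its change in bond order. Next is the boat Z-alkene path. C3-C9 stands at 22% of its change in bond order at the transition state of the boat Z-alkene path, and O7-C4 stands at 51% of its change in bond order. The chair E-alkene path comes third. C3-C9 stands at 19% of its change in bond order at the transition state of the chair E-alkene path, and O7-C4 stands at 48% of its change in bond order. The chair Z-alkene path remains. C3-C9 stands at 19% of its change in bond order at the transition state of the chair Z-alkene path, and O7-C4 stands at 47% of its change in bond order.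

On chair against boat for the E-alkene, the chair E-alkene path is favoured over the boat E-alkene path, of the paths computed. In the calculation, the barrier in electronic energy above the reactant at its lowest located minimum at ωB97M-V/def2-TZVP//B3LYP-D3(BJ)/def2-SVP in the gas phase of the chair E-alkene path lies 3.1 kcal/mol below that of the boat E-alkene path. Between the two chair paths, the barrier in electronic energy above the reactant at its lowest located minimum at ωB97M-V/def2-TZVP//B3LYP-D3(BJ)/def2-SVP in the gas phase of the chair E-alkene path lies 4.3 kcal/mol below that of the chair Z-alkene path. For the pair that differs in both shape and alkene, the barrier in electronic energy above the reactant at its lowest located minimum at ωB97M-V/def2-TZVP//B3LYP-D3(BJ)/def2-SVP in the gas phase of the boat Z-alkene path lies 6.6 kcal/mol above that of the chair E-alkene path.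

Where on the path do the transition states stand? The transition state is early in all four paths. How do the four compare in synchronicity? In rising order of the synchronicity at the transition state: the boat E-alkene path, 0.48; the chair E-alkene path, 0.57, and the chair Z-alkene path, 0.57, and the boat Z-alkene path, 0.61, about the same. Now the reaction energies. In rising order of the reaction energy in electronic energy between the reactant and the product, each at its lowest located minimum at ωB97M-V/def2-TZVP//B3LYP-D3(BJ)/def2-SVP in the gas phase: the boat E-alkene path, -37.9 kcal/mol, and the chair E-alkene path, -37.9 kcal/mol, and the boat Z-alkene path, -37.3 kcal/mol, and the chair Z-alkene path, -37.3 kcal/mol, about the same.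

One further set of barriers comes from the calculation. It has a barrier on the chair E-alkene path of 17.1 kcal/mol in electronic energy above the reactant at its lowest located minimum at B3LYP-D3(BJ)/def2-SVP in the gas phase. Beside it stands a barrier on the boat E-alkene path of 19.9 kcal/mol in electronic energy above the reactant at its lowest located minimum at B3LYP-D3(BJ)/def2-SVP in the gas phase. Then comes a barrier on the chair Z-alkene path of 20.4 kcal/mol in electronic energy above the reactant at its lowest located minimum at B3LYP-D3(BJ)/def2-SVP in the gas phase. The set closes with a barrier on the boat Z-alkene path of 23.7 kcal/mol in electronic energy above the reactant at its lowest located minimum at B3LYP-D3(BJ)/def2-SVP in the gas phase.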